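`C[C:2](=O)[O:9]/[CH:6]=[CH:4]\[CH:7]=[N:5]\c1ccc([N+](=O)[O-])cc1`

Start with N5-C2 and O9-C2, the one bond to make and the one to break, and read them off the drawing: `C[C:2](=O)[O:9]/[CH:6]=[CH:4]\[CH:7]=[N:5]\c1ccc([N+](=O)[O-])cc1>>C[C:2](=O)[N:5](c1ccc([N+](=O)[O-])cc1)/[CH:7]=[CH:4]\[CH:6]=[O:9]`. The step drawn here, read from left to right, is a 1,5-shift of an acyl group from oxygen to nitrogen.

What do you have on the left? An enol ester, in which O9 joins the carbonyl carbon C2 of an acetyl group to the alkene carbon C6. The same molecule is also an imine, with N5 as its nitrogen and C7 as its carbon. And on the right? An enamide that is also an enal: N5 is now an amide nitrogen, and C6 is an aldehyde carbon with O9 as its carbonyl oxygen.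

Which bond is new on the product side? N5-C2 forms, and it is the amide bond of the product. Which one is gone? O9-C2 breaks, and the ester link goes with it.

Now count the atoms from O9 to N5: O9, C6, C4, C7 and N5 make a chain of five, and its double bonds are drawn differently on the two sides. N5-C7 drops to a single bond. C7-C4 rises to a double bond. C4-C6 drops to a single bond. C6-O9 rises to a double bond.

What sits at the reacting atoms? C2 bears a methyl group and its own carbonyl oxygen. N5 bears a para-nitrophenyl ring.

The class is one in which one molecule becomes another; everything here is at B3LYP-D3(BJ)/def2-SVP in the gas phase, the geometries and harmonic frequencies too; each reaction energy is the difference between the reactant and the product, each at its lowest located minimum: what the product side has, less what the reactant side has; free energies are for ideal gases at 298.15 K, each species at 1 atm. This step's reaction energy is -2.4 kcal/mol in electronic energy and -1.4 kcal/mol in free energy: a correction of +1.0 kcal/mol. By itself the entropy term is +0.9 kcal/mol: no molecule is gained or lost, so little free motion is traded for vibration or back; beside the entropy term stands +0.1 kcal/mol of zero-point energy and thermal enthalpy. For the 14,077 computed steps of whatever class in which one molecule becomes another, the largest with 26 non-hydrogen atoms, the middle one of the corrections is 0.0 kcal/mol; four in five stay between -1.7 kcal/mol and +2.8 kcal/mol; for any such step of a class not counted here the electronic reaction energy stands as the estimate; margin 2.8 kcal/mol. Set apart as this class, 156 counted steps show a median correction of +1.4 kcal/mol, with +0.5 kcal/mol to +2.4 kcal/mol for four in five; the step told here stands inside that range. Knowing the class sharpens the estimate: add 1.4 kcal/mol to the electronic reaction energy of a further step to reach the one in free energy, margin 1.0 kcal/mol (how far that range reaches from its median); the two margins come from how far the corrections scatter; the error of the level itself is in neither. Here the rule by the count of molecules leaves -2.4 kcal/mol as it stands, and the calculation gives -1.4 kcal/mol: a gap of 1.0 kcal/mol, inside that rule's margin of 2.8 kcal/mol. The class's rule on this step: -2.4 kcal/mol plus 1.4 kcal/mol gives -1.0 kcal/mol, 0.4 kcal/mol from the computed -1.4 kcal/mol, inside the class's margin of 1.0 kcal/mol; of the two the class's rule lands nearer.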